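`COC(=O)[C:5]#[N+:8][S-:9].CC(C)C(=O)[CH:1]=[CH2:6]`

Two bonds have to be made, C5-C6 and S9-C1, and none is broken outright in `COC(=O)[C:5]#[N+:8][S-:9].CC(C)C(=O)[CH:1]=[CH2:6]>>COC(=O)[C:5]1=[N:8][S:9][C@@H:1](C(=O)C(C)C)[CH2:6]1`. C5-N8 is a triple bond on the left and drops to a double bond in the ring. C6-C1 drops to a single bond.

What does each molecule bring to this? One of them, `COC(=O)[C:5]#[N+:8][S-:9]`, is a nitrile sulfide, a chain of three atoms: C5, N8 and S9. N8 bears a positive formal charge and S9 a negative one. C5 carries the methyl ester group, and the free ends of the chain are C5 and S9. The other, `[CH2:6]=[CH:1]C(=O)C(C)C`, is a vinyl ketone. C6 is its methylene end, and C1 is the alkene carbon that carries the acyl group with its isopropyl group.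

Which end meets which? The labels settle it. C5 meets the methylene end C6, and S9 meets C1, the carbon with the acyl group. S9 has one neighbour on the left and two in the product. C5 has two neighbours on the left and three in the product.

What comes out? The product `COC(=O)[C:5]1=[N:8][S:9][C@@H:1](C(=O)C(C)C)[CH2:6]1` is a five-membered ring. Going round it, C5 is doubly bonded to N8, N8 is joined to S9, S9 to C1, C1 to C6, and C6 back to C5. Neither N8 nor S9 bears a formal charge there. C1 is a stereocentre as drawn, with the acyl group and one hydrogen on it. The ester group on C5 and the acyl group on C1 come through unchanged.

How high is the barrier to this ring closure?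

Each number in a solvent rests on single points at the gas-phase geometries, in electronic energy at B3LYP-D3(BJ)/def2-SVP, and is set against the gas phase; the barrier is counted from the complex of the two partners; up to 0.5 kcal/mol counts as about the same. The calculation finds a barrier of 7.1 kcal/mol in the gas phase. In the conductor-like model acetonitrile lowers the barrier by 1.1 kcal/mol and toluene lowers it by 0.6 kcal/mol. In SMD acetonitrile lowers the barrier by 0.8 kcal/mol and toluene lowers it by 0.2 kcal/mol: the second counts as about the same as in the gas phase. The conductor-like model and SMD lie within 0.5 kcal/mol of each other in the barrier, for each solvent.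

By charge is meant the IAO charge. The labelled atoms are C5, N8 and S9 of the one molecule and C1 and C6 of the other; C5-C6 and S9-C1 form at them, C5-N8 drops to a double bond and C6-C1 drops to a single bond. Signs aside, the labelled atoms bear 0.13 e more charge at the transition state than at the reactant end of the path. Of every 100 steps computed alike whose labelled atoms bear over 0.10 e more charge, signs aside, at the transition state, acetonitrile in the conductor-like model lowers the barrier in 64, leaves it about the same in 20 and raises it in 16: this step is one of the 64 with the lower barrier; in SMD acetonitrile lowers this step's barrier.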